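Notes to self, on one azide and one vinyl boron compound. The azide `[N-:1]=[N+:2]=[N:7]c1ccc(Cl)cc1` carries a chlorophenyl ring on N7, with the chlorine para to N7. N2 is the central nitrogen and N1 the terminal one, with nothing else on it. In the alkene `[CH2:4]=[CH:5]B(OC)OC`, C5 carries the boron, which bears two methoxy groups, and C4 is the bare methylene end.

The drawn step is `Clc1ccc([N:7]=[N+:2]=[N-:1])cc1.COB(OC)[CH:5]=[CH2:4]>>COB(OC)[C@H:5]1[N:1]=[N:2][N:7](c2ccc(Cl)cc2)[CH2:4]1`.

The step drawn here, read from left to right, is a 1,3-dipolar cycloaddition of an azide to an alkene. N7-C4 and N1-C5 are the new bonds, so a ring closes. Its atoms are N1, N2, N7, C4 and C5, five in all. The boron group stays on C5, now next to N1, and the aryl ring stays on N7. C4-C5 drops to a single bond, and so does N7-N2.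

This step has one saddle point, yet its barrier can be quoted as several numbers. How high is it in each kind of energy? From which zero is it counted, and how far apart do the zeros lie?

The convention for these notes: what follows is electronic energy at ωB97M-V/def2-TZVP on geometries from B3LYP-D3(BJ)/def2-SVP in the gas phase, with each barrier counted from the separated molecules, wherever nothing else is named. The saddle point carries a barrier that comes to 15.0 kcal/mol in electronic energy above the separated molecules at ωB97M-V/def2-TZVP//B3LYP-D3(BJ)/def2-SVP in the gas phase.

Now the kinds of energy, one at a time. Zero-point energy is the energy that the vibrations of a molecule hold even in their lowest state. Including it gives a barrier that comes to 16.1 kcal/mol in electronic energy with zero-point energy above the separated molecules at ωB97M-V/def2-TZVP//B3LYP-D3(BJ)/def2-SVP in the gas phase. Enthalpy comes next, with a barrier that comes to 15.6 kcal/mol in enthalpy above the separated molecules at ωB97M-V/def2-TZVP//B3LYP-D3(BJ)/def2-SVP in the gas phase. The step to free energy brings a barrier that comes to 28.6 kcal/mol in free energy (harmonic, 1 atm) above the separated molecules at ωB97M-V/def2-TZVP//B3LYP-D3(BJ)/def2-SVP in the gas phase. A different treatment of the low modes gives a barrier that comes to 30.1 kcal/mol in free energy (low modes after Grimme, 1 atm) above the separated molecules at ωB97M-V/def2-TZVP//B3LYP-D3(BJ)/def2-SVP in the gas phase. Then comes the standard state, where the harmonic treatment has a barrier that comes to 26.7 kcal/mol in free energy (harmonic, 1 M) above the separated molecules at ωB97M-V/def2-TZVP//B3LYP-D3(BJ)/def2-SVP in the gas phase. The other treatment of the low modes, on that same standard state, has a barrier that comes to 28.2 kcal/mol in free energy (low modes after Grimme, 1 M) above the separated molecules at ωB97M-V/def2-TZVP//B3LYP-D3(BJ)/def2-SVP in the gas phase.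

Now the zero. On the second count, the calculation has a barrier that comes to 21.6 kcal/mol in electronic energy above the complex of the two partners at ωB97M-V/def2-TZVP//B3LYP-D3(BJ)/def2-SVP in the gas phase. The free-energy count from that zero comes to a barrier that comes to 23.4 kcal/mol in free energy (low modes after Grimme, 1 M) above the complex of the two partners at ωB97M-V/def2-TZVP//B3LYP-D3(BJ)/def2-SVP in the gas phase.

How far apart do the two zeros lie on the smaller basis? Counted from the complex of the two partners the barrier in electronic energy at B3LYP-D3(BJ)/def2-SVP in the gas phase is 9.2 kcal/mol higher than counted from the separated molecules. One caution: in a basis of this size each partner borrows the other's basis functions once the two are close, which lowers the complex and the transition state by a few kcal/mol against the separated molecules (basis-set superposition).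

Where does the step lead? The path has a -20.4 kcal/mol reaction energy in electronic energy between the minima at the two ends of the path at B3LYP-D3(BJ)/def2-SVP in the gas phase. The calculation also gives a -24.4 kcal/mol reaction energy in electronic energy between the minima at the two ends of the path at ωB97M-V/def2-TZVP//B3LYP-D3(BJ)/def2-SVP in the gas phase.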